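Start with what sits on the reacting atoms in `CC(=O)/[C:1](C)=[S+:8]/[O-:6].CC(=O)[C:2]#[CH:4]>>CC(=O)[C@@:1]1(C)[S:8][O:6][C:2](C(C)=O)=[CH:4]1`. In the sulfine `CC(=O)/[C:1](C)=[S+:8]/[O-:6]`, C1 carries a methyl group and an acetyl group, and as drawn S8 bears a plus charge and O6 a minus charge. In the alkyne `[CH:4]#[C:2]C(C)=O`, C2 carries an acetyl group and C4 carries one hydrogen. C1-C4 and O6-C2 are the two new bonds. C1-S8 drops to a single bond, and C4-C2 is a triple bond on the left and a double bond on the right. The product `CC(=O)[C:2]1=[CH:4][C@@:1](C)(C(C)=O)[S:8][O:6]1` has a ring of five atoms: C1, S8, O6, C2 and C4. It keeps both acetyl groups, and C1 ends up bonded to methyl, acetyl, S8 and C4.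

The step drawn here, read from left to right, is a 1,3-dipolar cycloaddition of a sulfine (a thiocarbonyl oxide) to an alkyne. This sulfine has two forms, and this step starts from the one with the larger group on carbon across from the oxygen; its barrier and reaction energy count from that form alone.

The saddle point and the minima on both sides were optimised at B3LYP-D3(BJ)/def2-SVP. At the saddle point the reacting atoms form a ring of five atoms. How high is the barrier on these structures, and what does each of the other levels make of it? For the numbers, unless the sentence names something else, read every energy as electronic energy at B3LYP-D3(BJ)/def2-SVP in the gas phase and every barrier as measured from the separated molecules. The level of the geometry gives a barrier that comes to 10.7 kcal/mol in electronic energy above the separated molecules at B3LYP-D3(BJ)/def2-SVP in the gas phase. The first single point on these geometries yields a barrier that comes to 18.5 kcal/mol in electronic energy above the separated molecules at B3LYP-D3(BJ)/def2-TZVP//B3LYP-D3(BJ)/def2-SVP in the gas phase. The second brings a barrier that comes to 13.7 kcal/mol in electronic energy above the separated molecules at M06-2X/6-31G(d)//B3LYP-D3(BJ)/def2-SVP in the gas phase. The third has a barrier that comes to 21.6 kcal/mol in electronic energy above the separated molecules at M06-2X/def2-TZVP//B3LYP-D3(BJ)/def2-SVP in the gas phase. The fourth gives a barrier that comes to 18.1 kcal/mol in electronic energy above the separated molecules at ωB97X-D/6-311+G(d,p)//B3LYP-D3(BJ)/def2-SVP in the gas phase.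

Now the reaction energies, in the same sequence of levels. The step starts with a reaction energy of -64.0 kcal/mol in electronic energy between the separate, relaxed molecules of the two sides at B3LYP-D3(BJ)/def2-SVP in the gas phase. The first single point yields a reaction energy of -44.7 kcal/mol in electronic energy between the separate, relaxed molecules of the two sides at B3LYP-D3(BJ)/def2-TZVP//B3LYP-D3(BJ)/def2-SVP in the gas phase. The second brings a reaction energy of -68.7 kcal/mol in electronic energy between the separate, relaxed molecules of the two sides at M06-2X/6-31G(d)//B3LYP-D3(BJ)/def2-SVP in the gas phase. The third has a reaction energy of -52.1 kcal/mol in electronic energy between the separate, relaxed molecules of the two sides at M06-2X/def2-TZVP//B3LYP-D3(BJ)/def2-SVP in the gas phase. The fourth gives a reaction energy of -60.2 kcal/mol in electronic energy between the separate, relaxed molecules of the two sides at ωB97X-D/6-311+G(d,p)//B3LYP-D3(BJ)/def2-SVP in the gas phase.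

How far does each barrier stand from the one at the level of the geometry? For the first single point, going from B3LYP-D3(BJ)/def2-SVP to B3LYP-D3(BJ)/def2-TZVP//B3LYP-D3(BJ)/def2-SVP, in electronic energy in the gas phase, raises the barrier, counted from the separated molecules, by 7.8 kcal/mol. For the second, going from B3LYP-D3(BJ)/def2-SVP to M06-2X/6-31G(d)//B3LYP-D3(BJ)/def2-SVP, in electronic energy in the gas phase, raises the barrier, counted from the separated molecules, by 3.0 kcal/mol. For the third, going from B3LYP-D3(BJ)/def2-SVP to M06-2X/def2-TZVP//B3LYP-D3(BJ)/def2-SVP, in electronic energy in the gas phase, raises the barrier, counted from the separated molecules, by 10.9 kcal/mol. And for the fourth, going from B3LYP-D3(BJ)/def2-SVP to ωB97X-D/6-311+G(d,p)//B3LYP-D3(BJ)/def2-SVP, in electronic energy in the gas phase, raises the barrier, counted from the separated molecules, by 7.4 kcal/mol.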